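`C[C@H:6]1[CH2:4][C:7](=O)[O:1]1>>C[CH:6]=[O:1].O=[C:7]=[CH2:4]`

`CCC[C@H:6]1[CH2:4][C:7](=O)[O:1]1>>CCC[CH:6]=[O:1].O=[C:7]=[CH2:4]`

The two reactions drawn here belong to one class: read from left to right, each is a [2+2] cycloreversion of a beta-lactone to a ketene and a carbonyl compound.

The single change between the two structures is the group on C6: a methyl group in the methyl member, a propyl group in the propyl member. Each reactant is a beta-lactone, a four-membered cyclic ester. Its ring runs from O1 through C7 and C4 to C6 and closes back on O1. C7 carries the carbonyl oxygen, C4 is the ring methylene, and C6 carries one hydrogen and the varied group. Two bonds break, C4-C6 and O1-C7, and none forms. C6-O1 rises to a double bond, and so does C4-C7. The varied group therefore sits directly on a reacting atom, one that loses its bond to C4, and it stays on C6 in the carbonyl product. The methyl member gives acetaldehyde, the propyl member butanal, and each also gives ketene, built from C4, C7 and the carbonyl oxygen of the ring.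

A gap is called only where it is larger than 1.0 kcal/mol; both kinds of energy rest on the geometries computed at B3LYP-D3(BJ)/def2-SVP, and the harmonic frequencies are computed there too; all barriers here come from one level, B3LYP-D3(BJ)/def2-SVP, in the gas phase; either member's barrier starts from the reactant at its lowest located minimum; zero-point-corrected means that the zero-point energy of the harmonic vibrations is added to the electronic energy.

For the methyl member the barrier in electronic energy is 52.9 kcal/mol, for the propyl member it is 54.1 kcal/mol: the methyl member has the lower one, by 1.2 kcal/mol.

In the zero-point-corrected energy one finds a barrier of 49.6 kcal/mol for the methyl member and of 50.8 kcal/mol for the propyl member; the methyl member's is the lower by 1.2 kcal/mol.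

The change from electronic energy to the zero-point-corrected energy moves the methyl member's barrier by -3.3 kcal/mol and the propyl member's by -3.3 kcal/mol: taken as the propyl member's barrier less the methyl member's, the gap is +1.2 kcal/mol before the change and after, no move to the tenth.

Across 170 counted pairs of 138 reactions in this class, a single barrier moves by a median of 3.0 kcal/mol, the gap of a pair by a median of 0.2 kcal/mol, signs left aside; eight of ten gaps keep within 0.5 kcal/mol; of the 129 pairs whose gap is called in electronic energy, the order is kept in the zero-point-corrected energy by 124, turned round by none and too close to call for 5; this pair is one of those counted.

As for a further pair of this class, carry the gap over from electronic energy to the zero-point-corrected energy unchanged and allow 0.5 kcal/mol, which covers eight cases of ten; the barriers themselves move at least twice as far: 3.0 kcal/mol in the median against 0.2 kcal/mol; how true the harmonic treatment is lies outside these numbers.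

The gap of this pair moves by 0.0 kcal/mol, which lies within the 0.5 kcal/mol of eight in ten; the methyl member has the lower barrier in electronic energy and in the zero-point-corrected energy alike: the order holds.

How often such an estimate holds was counted on some computed cases of the class; for further cases it may hold less often.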